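Where between reactant and product does the saddle point of this step lie? We put the step on the board: `CC(C)[N+:10](=[CH2:3])[CH-:1]/[CH:4]=[C:7](/C)[CH3:5]>>CC(C)[N:10]([CH3:3])/[CH:1]=[CH:4]\[C:7](C)=[CH2:5]`. The step drawn here, read from left to right, is a [1,6] shift of hydrogen from a methyl group, cis to the dipole on the far carbon of the vinyl group, to the methylene end of a vinyl azomethine ylide, giving an N-methyl-1-aminodiene.

Let us read the left-hand structure along the chain. N10 carries an isopropyl group, a double bond to C3 and a single bond to C1, and it bears the formal positive charge; C1 bears the formal negative charge. C1 is joined to C4, C4 is double-bonded to C7, and C7 carries two methyl groups, one of which we label C5, with H5 among its hydrogens. On the right, C3 has become a methyl group on a neutral nitrogen. One bond forms, H5-C3, and one breaks, H5-C5. The drawing also rewrites the skeleton: C5-C7 rises to a double bond, C4-C1 rises to a double bond, C7-C4 drops to a single bond and N10-C3 drops to a single bond.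

For what comes next, by bond order is meant the Wiberg bond order in the IAO basis, by charge the IAO charge, at B3LYP-D3(BJ)/def2-SVP. We write our questions beside the drawing. How long are the two bonds to H5 at the saddle point, how far has each come, and what charge does H5 carry on the way across?

In the optimised structure we find 1.51 Å for H5-C3 and 1.29 Å for H5-C5 at the transition state. The path starts from an H5-C5 distance of 1.12 Å at the reactant end of the path and ends at an H5-C3 distance of 1.11 Å at the product end of the path. At the saddle point the calculation has a bond order of 0.36 for H5-C3 at the transition state and a bond order of 0.57 for H5-C5. H5-C3 stands at 35% of its change in bond order, and H5-C5 stands at 37% of its change in bond order. At the transition state, H5-C5 and H5-C3 are about equally far along.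

What of the skeleton? Along the chain we read a bond order of 1.27 for C5-C7 at the transition state and a bond order of 1.40 for C4-C1. The other two bonds stand at a bond order of 1.45 for C7-C4 and a bond order of 1.22 for N10-C3.

Now the migrating atom itself: we compare 0.13 e on H5 at the reactant end of the path with 0.14 e on H5 at the transition state.

We can now answer our opening question. The two forming and breaking bonds have made 36% of their change in bond order on average. The path has a single stage, and this is an early transition state.

How high is this saddle point? For the energies, unless the sentence names something else, read every energy as enthalpy at ωB97M-V/def2-TZVP on geometries from B3LYP-D3(BJ)/def2-SVP in the gas phase and every barrier as measured from the reactant at its lowest located minimum. The calculation gives a barrier of 6.6 kcal/mol in enthalpy above the reactant at its lowest located minimum at ωB97M-V/def2-TZVP//B3LYP-D3(BJ)/def2-SVP in the gas phase.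

And with a continuum medium around the molecule? Going from the gas phase to the SMD (solvation model based on density) continuum model of acetonitrile at B3LYP-D3(BJ)/def2-SVP, in electronic energy, moves the barrier, counted from the reactant at its lowest located minimum, by 0.6 kcal/mol: the two values count as about the same.

Where does the step end? The calculation closes it with a reaction energy of -21.9 kcal/mol in enthalpy between the reactant and the product, each at its lowest located minimum at ωB97M-V/def2-TZVP//B3LYP-D3(BJ)/def2-SVP in the gas phase.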